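Notes to self on this pair.

`c1ccc([C:4]#[N+:3][S-:5])cc1.FC(F)(F)C[C:2]#[CH:6]>>FC(F)(F)C[c:2]1[c:4](-c2ccccc2)[n:3][s:5][cH:6]1`

`c1ccc([C:4]#[N+:3][S-:5])cc1.COCC[C:2]#[CH:6]>>COCC[c:2]1[c:4](-c2ccccc2)[n:3][s:5][cH:6]1`

One class holds both reactions shown: taken from left to right as drawn, either one is a 1,3-dipolar cycloaddition of a nitrile sulfide to an alkyne.

Same in both reactions: the left-hand side holds the nitrile sulfide, with a phenyl ring on C4, C4 triple-bonded to N3, and N3 bonded to S5, a formal plus on N3 and a formal minus on S5. Its partner in each case is a terminal alkyne: C2 triple-bonded to C6, with a hydrogen on C6 and a methylene carbon on C2. The right-hand side of each is one neutral molecule with a five-membered ring, running C2, C4, N3, S5, C6 and back to C2.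

Two bonds are new, C4-C2 and S5-C6, and they close the ring. No pair of atoms joined on the left comes apart on the right. What is gone is the triple bonds C4-N3 and C2-C6, each now drawn as a ring bond, and the two formal charges.

The one change: the trifluoromethyl member has a trifluoromethyl group where the methoxymethyl member has a methoxymethyl group. In both, that group hangs on the methylene carbon attached to C2. It stands on none of the atoms whose bonds change and next to none of them: the methylene carbon lies between it and C2, on the left-hand and the right-hand side alike.

Structures are not part of the comparison: reactants and products are the gas-phase ones in both media; both reaction energies are defined alike: the difference between the separate, relaxed molecules of the two sides, with the left-hand side subtracted; lower means further towards the negative; at 1.0 kcal/mol or less apart, two reaction energies are too close to call; only the medium changes; the reaction energies stay electronic and at B3LYP-D3(BJ)/def2-SVP. In the gas phase the trifluoromethyl member shows a reaction energy of -80.6 kcal/mol, the methoxymethyl member one of -78.8 kcal/mol: the trifluoromethyl member is lower in reaction energy by 1.8 kcal/mol. The trifluoromethyl member has a reaction energy of -76.9 kcal/mol in a conductor-like polarizable continuum model of acetonitrile, the methoxymethyl member one of -75.9 kcal/mol, 1.0 kcal/mol from each other: no lower member is named. The difference, the methoxymethyl member's reaction energy less the trifluoromethyl member's, is itself a reaction energy: that of a formal exchange, the methoxymethyl member's reaction run forwards and the trifluoromethyl member's run backwards. The step from the gas phase to the conductor-like model of acetonitrile changes the reaction energy of the trifluoromethyl member by +3.7 kcal/mol and that of the methoxymethyl member by +2.9 kcal/mol; with its sign, the difference is +1.8 kcal/mol before and +1.0 kcal/mol after the change, 0.8 kcal/mol apart. Within the class (434 counted pairs from 325 reactions), the median shift of a reaction energy is 3.4 kcal/mol in size, the median change of a difference 0.4 kcal/mol; eight in ten differences change by 0.9 kcal/mol or less; for the 229 pairs that can be ranked in the gas phase, the ranking in the conductor-like model of acetonitrile is the same in 196, reversed in 6 and too close to call in 27; this pair is one of the pairs counted for the class. On a further pair from this class, the difference in the gas phase is kept as the estimate in the conductor-like model of acetonitrile, with 0.9 kcal/mol either way covering eight cases out of ten; in 196 of the 229 ranked pairs the lower member stays the same; for a single reaction energy the median shift is 3.4 kcal/mol: at least twice a difference's 0.4 kcal/mol; what is measured is the change of medium, not the error of the continuum model. In this pair the difference changes by 0.8 kcal/mol, within the rule's 0.9 kcal/mol; the ranking that can be given in the gas phase, with the trifluoromethyl member lower, is too close to call in the conductor-like model of acetonitrile.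

How often such an estimate holds was counted on some computed cases of the class; for further cases it may hold less often.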